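How high is the barrier to turning the fluorinated ring of this substituted pyridine about its ring-to-ring bond? The structure is `O=[N+]([O-])c1c(N)nc(NCCNc2[n:1][c:8](-[c:3]3[c:4](cc(c[cH:6]3)F)[F:5])[c:7](cc2)[N:2]2CCN(C)CC2=O)cc1`. The source of geometries and energies is a neural network potential named OrbMol v2. The central pyridine ring carries a piperazinone ring at C7, attached through the amide nitrogen N2, and the far nitrogen of that ring bears a methyl group. C8 lies between C7 and N1 and is bonded to C3 of a fluorinated benzene ring. In that benzene ring, C4 holds F5, C6 holds H6, and a further fluorine sits opposite C3. On the far side of N1, the pyridine holds a secondary amine, from which an ethylene chain leads to another amine and on to a pyridine ring with a nitro group and a primary amino group. This long arm is attached away from C8-C3. Every bond stays intact along the path, and the outset and the finish share a single drawing. The motion is the passage of two joined aromatic rings through a common plane. Of the four atoms beside the axis, N1 is bare, C7 bears a nitrogen substituent, C6 bears a hydrogen and C4 bears a fluorine. Which atoms meet during the passage? Going through the plane brings C7 past C6 and N1 past C4. A second flat form, C7 beside C4, was left out. The drawing leaves open how far the rings turn from the plane, how tight the contacts become, and what the passage costs. How far does the turn carry the rings? The twist about C8-C3 is about 55° at the outset, 7° at the top and about 55° at the finish. At the top the torsion angle C7-C8-C3-C4 comes to 175°. How tight do the contacts become? At the top, where C7 meets C6, N2···H6 is down to 2.14 Å, and on the edge where N1 faces C4, the closest contact at the top is N1···F5 at 2.57 Å. The geometry at the axis can be read as well. At the top C8-C3 comes to 1.50 Å; it is 1.49 Å at the outset and 1.49 Å at the finish. At the outset the angle C8-C3-C4 is 122°, at the top 123°, at the finish 122°. The potential approximates ωB97M-V/def2-TZVPD. The energy profile along this path remains to be read. Gas-phase electronic energy is meant, counted from the first minimum. The passage through the plane requires a barrier of 8.6 kcal/mol. The path was followed from one starting conformer. The second minimum sits 2.9 kcal/mol above the first, with a return barrier of 5.7 kcal/mol separating it from the top.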